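Question: what path does the tetrazole take in `CCCC[c:9]1[n:2][n:4][n:6](C)[n:5]1>>CCCC[C:9]#[N+:5][N-:6]C.[N:2]#[N:4]`, and how high is its barrier?

The butyl group sits on C9 and the methyl group on N6. The ring as drawn has five members, one carbon and four nitrogens. C9 is bonded to N2 and N5, N4 is bonded to N2 and N6, and N5 stands between C9 and N6. Two ring bonds break, C9-N2 and N6-N4. N2 and N4 leave as `N#N`, while C9, N5 and N6 stay joined in `CCCC[C:9]#[N+:5][N-:6]C`, with the butyl group still on C9 and the methyl group still on N6. As drawn, C9-N5 is a triple bond there.

As drawn, from left to right, this step is a loss of dinitrogen from a 2,5-disubstituted tetrazole to a nitrile imine.

The forecaster reasoned that the stabilisation of the ring must be lost before dinitrogen can form. It reasoned that the nitrile imine would be rich in energy. It expected a transition state high on the path and late, with both breaking bonds already long. The forecaster thought that N6-N4 would be the weaker bond, and that repulsion between lone pairs on adjacent nitrogens would assist its cleavage. It expected N6-N4 to stretch first and C9-N2 to come next. It expected one passage with no intermediate.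

Now the calculation. Unless something else is named, an energy here is an electronic energy at B3LYP-D3(BJ)/def2-SVP in the gas phase, and a barrier is counted from the minimum at the reactant end of the path. Bond orders are Wiberg bond orders in the IAO basis.

The bonds to watch on the climb are C9-N2 and N6-N4. 24% into the stretch of the path in which the bonds change, the electronic energy at B3LYP-D3(BJ)/def2-SVP in the gas phase stands at 29.3 kcal/mol above the minimum at the reactant end of the path; C9-N2 is 1.41 Å long (bond order 1.14), N6-N4 is 1.80 Å long (0.78).

How far along the path do C9-N2 and N6-N4 reach the middle of their change? C9-N2 reaches half of its change at 49% of the stretch of the path in which the bonds change. N6-N4 reaches half of its change at 33% of that stretch.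

Do the two bonds change together or one after the other? The blind forecast that N6-N4 would change before C9-N2 along the path has the numbers leaning in its favour: they put N6-N4 ahead, though not by enough on every measure for a firm call.

Where does the transition state lie? The transition state comes at 55% of the stretch of the path in which the bonds change. The blind forecast that the transition state would be late holds: judged by how far the bond changes have come, the transition state is late.

How high is the saddle point? The calculation gives a barrier of 43.9 kcal/mol in electronic energy above the minimum at the reactant end of the path at B3LYP-D3(BJ)/def2-SVP in the gas phase. Beside it stands a barrier of 50.6 kcal/mol in electronic energy above the minimum at the reactant end of the path at ωB97M-V/def2-TZVP//B3LYP-D3(BJ)/def2-SVP in the gas phase. The blind forecast of 43.0 kcal/mol for the barrier in electronic energy above the minimum at the reactant end of the path at B3LYP-D3(BJ)/def2-SVP in the gas phase was 0.9 kcal/mol too low, which counts as a hit.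

Now the shape of the path. The blind forecast that the path would run in one stage holds: the path runs in one stage.

On the product side of the saddle point, the atoms to watch are again C9, N2, N4 and N6. 97% into the stretch of the path in which the bonds change, the electronic energy at B3LYP-D3(BJ)/def2-SVP in the gas phase stands at 31.7 kcal/mol above the minimum at the reactant end of the path; C9-N2 is 2.44 Å long (bond order 0.08), N6-N4 is 2.52 Å long (0.08).

At 97% of that stretch the path is not yet at its end: the energy there lies 7.5 kcal/mol above the minimum at the product end of the path. The optimised minima at the two ends of the path give a reaction energy of 24.2 kcal/mol in electronic energy between the minima at the two ends of the path at B3LYP-D3(BJ)/def2-SVP in the gas phase.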